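Let us look at what sits on the reacting atoms in `Cl[c:2]1o[cH:9][cH:8][cH:4]1.CS(=O)(=O)[C:3]#[C:5]c1ccccc1>>CS(=O)(=O)[C:3]1=[C:5](c2ccccc2)[C@H:9]2O[C@:2]1(Cl)[CH:4]=[CH:8]2`. On the ring, C2 carries the chlorine and stands next to the ring oxygen. C9, on the other side of that oxygen, carries a hydrogen, and C4 and C8 each carry a hydrogen as well. On the alkyne, C3 carries the methylsulfonyl group and C5 carries the phenyl group. Two bonds form, C2-C3 and C9-C5, so the ring oxygen ends up bridging C2 and C9 in a bicyclic product. As drawn, C2-C4 and C8-C9 each drop to a single bond, and C4-C8 rises to a double bond. The alkyne carbons C3 and C5 stay joined by a double bond. At the transition state the reacting atoms form a ring of six atoms.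

The step drawn here, read from left to right, is a Diels-Alder reaction with an alkyne as the dienophile. A second start with the sulfonyl group turned by a quarter turn about its bond to the alkyne carbon led to another saddle point at about the same height in electronic energy (b3lyp-d3bj with def2-svp), so the saddle point given here is one of the two, and its barrier is not shown to be the lowest.

What height should we expect for this climb? The forecaster reasoned that the furan ring would be a reluctant diene. It reasoned that this ring would have to surrender its stabilisation on the way to the saddle point. The forecaster thought that alkynes would be poorer dienophiles than alkenes. It argued that the reacting carbons would have to bend from linear toward trigonal geometry. Against that, the forecaster argued that the methylsulfonyl group on C3 would lower the acceptor orbital strongly. The forecaster judged that the phenyl group on C5 would extend the conjugation. It concluded that the dienophile should be reasonably electron-poor, but that the ring and the bending should still push the barrier up. And where should the step end? The forecaster reasoned that two pi bonds would become two sigma bonds. It expected a net release of energy, and it expected the new bicyclic diene to hold that release down.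

Now we turn to the calculation. What follows is electronic energy at ωB97M-V/def2-TZVP on geometries from B3LYP-D3(BJ)/def2-SVP in the gas phase, with each barrier counted from the separated molecules, wherever nothing else is named. The calculation finds a barrier of 18.3 kcal/mol above the separated molecules, in electronic energy at ωB97M-V/def2-TZVP//B3LYP-D3(BJ)/def2-SVP in the gas phase. The blind forecast of 24.0 kcal/mol for the barrier in electronic energy above the separated molecules at ωB97M-V/def2-TZVP//B3LYP-D3(BJ)/def2-SVP in the gas phase turned out 5.7 kcal/mol too high.

Next we move the zero. The partners also form a complex at the reactant end of the path, and that minimum is a starting point of its own. That zero carries a barrier of 24.5 kcal/mol above the complex of the two partners, in electronic energy at ωB97M-V/def2-TZVP//B3LYP-D3(BJ)/def2-SVP in the gas phase. We can ask the same at the level that supplied the geometries. Counted from the complex of the two partners the barrier in electronic energy at B3LYP-D3(BJ)/def2-SVP in the gas phase is 10.6 kcal/mol higher than counted from the separated molecules. Keep basis-set superposition in mind: with a double-zeta basis, partners that sit close use each other's basis functions, so the complex and the saddle point both come out a few kcal/mol too low relative to the separated molecules.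

Now we hold the geometries still and change the level. The barrier in electronic energy above the separated molecules in the gas phase, always with the saddle point and the minima on both sides as optimised at B3LYP-D3(BJ)/def2-SVP, comes to 12.3 kcal/mol at B3LYP-D3(BJ)/def2-SVP, 17.5 kcal/mol at B3LYP-D3(BJ)/def2-TZVP, 10.1 kcal/mol at PBE0-D3(BJ)/def2-SVP, 17.3 kcal/mol at ωB97X-D/def2-SVP and 18.3 kcal/mol at ωB97M-V/def2-TZVP. Keep the functional and change the basis set: set against B3LYP-D3(BJ)/def2-SVP, B3LYP-D3(BJ)/def2-TZVP//B3LYP-D3(BJ)/def2-SVP raises the barrier, counted from the separated molecules, by 5.2 kcal/mol; both barriers are in electronic energy in the gas phase. Keep the basis set and change the functional, and there are two cases: set against B3LYP-D3(BJ)/def2-SVP, PBE0-D3(BJ)/def2-SVP//B3LYP-D3(BJ)/def2-SVP lowers the barrier, counted from the separated molecules, by 2.2 kcal/mol; both barriers are in electronic energy in the gas phase. Set against B3LYP-D3(BJ)/def2-SVP, ωB97X-D/def2-SVP//B3LYP-D3(BJ)/def2-SVP raises the barrier, counted from the separated molecules, by 5.0 kcal/mol; both barriers are in electronic energy in the gas phase.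

Where does the step lead? The two sides show a reaction energy that comes to -22.1 kcal/mol between the separate, relaxed molecules of the two sides, in electronic energy at ωB97M-V/def2-TZVP//B3LYP-D3(BJ)/def2-SVP in the gas phase. The blind forecast of -17.0 kcal/mol for the reaction energy in electronic energy between the separate, relaxed molecules of the two sides at ωB97M-V/def2-TZVP//B3LYP-D3(BJ)/def2-SVP in the gas phase turned out 5.1 kcal/mol too high. The path has a reaction energy that comes to -14.0 kcal/mol between the minima at the two ends of the path, in electronic energy at ωB97M-V/def2-TZVP//B3LYP-D3(BJ)/def2-SVP in the gas phase. Its minima also give a reaction energy that comes to -10.5 kcal/mol between the minima at the two ends of the path, in electronic energy at B3LYP-D3(BJ)/def2-SVP in the gas phase.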